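Student: How would I work out, from the drawings alone, how high the barrier of this hydrogen addition is and which of the two new bonds to hydrogen has come further at the saddle point?

Here is the problem as it is set. Dihydrogen adds to an epoxide that bears an imine group: `[H]/[N:7]=[CH:4]/[C:5]1(C)O[CH:3]1C.[H][H]>>C[CH2:3]O/[C:5](C)=[CH:4]/[NH2:7]`. How high is the barrier, and which of the two new bonds to hydrogen has made the greater share of its change at the saddle point? The convention: the level is B3LYP-D3/TZVP in the gas phase and the energies are given in electronic energy, unless something else is named; a barrier is counted from the separate reactants, each as the data set optimised it on its own. The RGD1 data set gives the energies, at B3LYP-D3/TZVP; ours, on the set's geometries, are the bond orders and charges, at B3LYP-D3(BJ)/def2-SVP; the set assigned the saddle point to this reaction with a trained classifier, and it reports no path followed from it at a DFT level.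

Now the solution, and we begin with the drawings. In the reactant `[H]/[N:7]=[CH:4]/[C:5]1(C)O[CH:3]1C`, N7 is doubly bonded to C4, C4 is bonded to C5, and C5 shares a three-membered ring with C3 and an oxygen atom. In the product `C[CH2:3]O/[C:5](C)=[CH:4]/[NH2:7]` that ring is gone. The bond C3-C5 breaks, while the oxygen atom stays bonded to both carbons. The bond Ha-Hb breaks as well. One hydrogen goes to each end of the chain: N7-Ha forms and C3-Hb forms. In between, N7-C4 drops to a single bond and C5-C4 rises to a double bond. The reacting atoms N7, C4, C5, C3, Hb and Ha make a ring of six atoms at the transition state.

How high should such a barrier be? The forecaster reasoned that three electron pairs move around this ring. It reasoned that the bond of dihydrogen is strong and unpolarised, so that splitting it in one cyclic event should be expensive. The forecaster thought that opening the small ring would repay some of that cost at the saddle point. The barrier was therefore expected to be high, though below that of an analogue without the small ring. For the geometry, the forecaster pictured a hydrogen-hydrogen bond that would be well stretched but not yet broken. The nitrogen-hydrogen bond was expected to be still long there.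

For the climb the calculation gives a barrier of 60.7 kcal/mol in electronic energy at B3LYP-D3/TZVP in the gas phase (above the separate reactants, each as the data set optimised it on its own). On the barrier: the blind forecast of 47.0 kcal/mol for the barrier in electronic energy at B3LYP-D3/TZVP in the gas phase (above the separate reactants, each as the data set optimised it on its own) came out 13.7 kcal/mol too low. For the balance of the two sides the calculation gives a -32.4 kcal/mol reaction energy in electronic energy at B3LYP-D3/TZVP in the gas phase (between the molecules of the two sides, each as the data set optimised it on its own). The way back then has a 93.2 kcal/mol reverse barrier in electronic energy at B3LYP-D3/TZVP in the gas phase (above the product as the data set optimised it on its own).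

Next, the geometry of the six-membered ring. The calculated saddle point shows lengths of 1.59 Å for C3-Hb and 1.23 Å for N7-Ha and 1.09 Å for Ha-Hb and 1.75 Å for C3-C5 at the transition state. On the bond to nitrogen: the forecast of 1.35 Å for N7-Ha came out 0.12 Å too long, which counts as a hit. On the bond of dihydrogen: the forecast of 1.05 Å for Ha-Hb came out 0.04 Å too short, which counts as a hit.

Lengths of different kinds of bond are awkward to set side by side, and bond orders serve for that. A word on what they mean here: charges are IAO charges and bond orders are Wiberg bond orders in the IAO basis, at B3LYP-D3(BJ)/def2-SVP on the data set's geometries. On the two new bonds to hydrogen, the calculation finds that the bond order of C3-Hb at the transition state, 0.40, is smaller than that of N7-Ha, 0.56. As shares of each bond's change between reactant and product: N7-Ha has made 61% of its change in bond order at the transition state, and C3-Hb has made 42% of its change in bond order. For the two breaking bonds the calculation finds that Ha-Hb has made 65% of its change in bond order, and C3-C5 has made 44% of its change in bond order. The calculation also finds that the transition state is central, with a synchronicity of 0.87 at the transition state.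

Do the two hydrogens differ in charge? The calculation puts Ha with a charge of 0.13 e at the transition state and Hb with a charge of -0.09 e.

Answer: a barrier of 60.7 kcal/mol in electronic energy at B3LYP-D3/TZVP in the gas phase (above the separate reactants, each as the data set optimised it on its own); N7-Ha further along than C3-Hb at the transition state.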